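Read as drawn, the reaction `C/[N+:8]([CH2-:6])=[CH:2]\C#N.COC[CH:7]=[CH2:3]>>COC[C@@H:7]1[CH2:6][N:8](C)[C@@H:2](C#N)[CH2:3]1` puts a cyano group on C2, a methyl group on N8 and a methoxymethyl group on C7, while C3 and C6 bear no substituent. The step drawn here, read from left to right, is a 1,3-dipolar cycloaddition of an azomethine ylide to an alkene.

The ylide is `C/[N+:8]([CH2-:6])=[CH:2]\C#N`. Its reacting unit runs through three atoms, C2, N8 and C6. N8 bears the formal positive charge, the methyl group and a double bond to C2, and C6 is a methylene carbon with the formal negative charge. C2 bears one hydrogen and the cyano group, whose carbon-nitrogen triple bond stands outside the bonds that change. The alkene is `COC[CH:7]=[CH2:3]`, the methyl ether of allyl alcohol. Its double bond lies between C3, a terminal methylene, and C7, which bears one hydrogen and the methoxymethyl group. The ether oxygen stands one carbon away from C7 and is no reacting atom.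

Two bonds form between the molecules: C2-C3 joins the cyano-bearing end of the ylide to the terminal carbon of the alkene, and C6-C7 joins the methylene end of the ylide to the substituted carbon of the alkene. C3-C7 and C2-N8 each drop to a single bond. The transition state of this step has the exo shape. The product `COC[C@H:7]1[CH2:3][C@H:2](C#N)[N:8](C)[CH2:6]1` holds a new ring of five atoms, C2, C3, C7, C6 and N8. N8 is now a neutral ring nitrogen bearing the methyl group, and C2 and C7 are stereocentres, separated in the ring by C3.

Geometries from B3LYP-D3(BJ)/def2-SVP; on them electronic energies in the gas phase, barriers from the complex of the two partners. From the separated molecules this step's barrier at B3LYP/def2-SVP reads 5.5 kcal/mol; they first bind to a complex 2.1 kcal/mol below them, and from that complex the barriers here are counted. Keep basis-set superposition in mind: with a double-zeta basis, partners that sit close use each other's basis functions, so the complex and the saddle point both come out a few kcal/mol too low relative to the separated molecules. At B3LYP/def2-SVP this step's barrier is 7.6 kcal/mol, at B3LYP-D3(BJ)/def2-SVP 5.5 kcal/mol: a move by -2.1 kcal/mol. Among the 308 steps of its class computed alike the median move is -2.1 kcal/mol; between -3.2 kcal/mol and -1.3 kcal/mol lie eight of ten: this step lies inside that span. What to allow for on a next step of this class computed alike: 1.1 kcal/mol around the barrier at B3LYP/def2-SVP with the class's median added, as in eight of ten or more of these steps. For this step too the sum came within the allowance: 5.5 kcal/mol, 0.0 kcal/mol from its barrier at B3LYP-D3(BJ)/def2-SVP; with nothing added the two barriers lie 2.1 kcal/mol apart; this step is one of the 308 steps counted.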